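The methyl member: `C[c:11]1[n:6][cH:9][cH:5][n:3][n:8]1.C[C:1](C)=[CH2:2]>>C[C@:11]12[N:6]=[CH:9][C@H:5]([N:3]=[N:8]1)[CH2:2][C:1]2(C)C`

The formyl member: `C[c:11]1[n:6][cH:9][cH:5][n:3][n:8]1.C[C:1](C=O)=[CH2:2]>>C[C@:11]12[N:6]=[CH:9][C@H:5]([N:3]=[N:8]1)[CH2:2][C@@:1]2(C)C=O`

One class holds both reactions shown: taken from left to right as drawn, either one is a Diels-Alder reaction of an azine with an alkene or allene.

Single change: the formyl member has a formyl group on C1 of the alkene where the methyl member has a methyl group. Left-hand side, both members: a triazine ring with the ring atoms C11, N6, C9, C5, N3, N8 in sequence and a methyl group on C11, plus an alkene with the double bond C1-C2. C2 is a methylene end. C1 carries two methyl groups in the methyl member's alkene, one methyl and the formyl group in the formyl member's. Right-hand side, both members: one bicyclic adduct. Two bonds form, C11-C1 and C5-C2. C11 and C5 are now the bridgeheads, linked by three two-atom bridges: N8-N3, N6-C9 and C1-C2. C1-C2 drops to a single bond. The alternating bonds of the triazine ring are gone: N8-N3 and N6-C9 are drawn double, and C11-N8, C11-N6, N3-C5 and C9-C5 single. The changed group stands directly on C1, an atom whose bonds change: on the left on a carbon of the double bond, on the right on a saturated carbon bonded to C11 and C2.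

Neither the kind of energy nor the medium changes: each number is an electronic reaction energy in the gas phase; the structures of reactants and products were optimised once, at B3LYP-D3(BJ)/def2-SVP, and both levels use them; either member's reaction energy is a difference between the separate, relaxed molecules of the two sides: right-hand side less left-hand side; lower means further towards the negative; at 1.0 kcal/mol or less apart, two reaction energies are too close to call.

At B3LYP-D3(BJ)/def2-SVP the reaction energy of the methyl member is -11.2 kcal/mol and that of the formyl member -8.3 kcal/mol, so that the methyl member lies 2.9 kcal/mol lower.

The reaction energies at B3LYP-D3(BJ)/def2-TZVP are -5.3 kcal/mol (the methyl member) and -2.1 kcal/mol (the formyl member): a difference of 3.2 kcal/mol, and the methyl member lies lower.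

Subtracting the methyl member's reaction energy from the formyl member's gives the energy of a formal exchange: the formyl member's reaction forwards, the methyl member's backwards.

From B3LYP-D3(BJ)/def2-SVP to B3LYP-D3(BJ)/def2-TZVP, +5.9 kcal/mol is the shift of the methyl member's reaction energy and +6.2 kcal/mol that of the formyl member's; the difference reads +2.9 kcal/mol at B3LYP-D3(BJ)/def2-SVP and +3.2 kcal/mol at B3LYP-D3(BJ)/def2-TZVP and so changes by 0.3 kcal/mol.

The count for this class covers 319 pairs built from 277 reactions: the median sizes are 5.9 kcal/mol for the shift of a reaction energy and 0.6 kcal/mol for the change of a difference; in eight pairs out of ten the change stays at 1.2 kcal/mol or less; for the 233 pairs that can be ranked at B3LYP-D3(BJ)/def2-SVP, the ranking at B3LYP-D3(BJ)/def2-TZVP is the same in 206, reversed in none and too close to call in 27; this pair was itself counted for the class.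

Given a further pair from this class, take the difference at B3LYP-D3(BJ)/def2-TZVP to be its value at B3LYP-D3(BJ)/def2-SVP: within 1.2 kcal/mol of that value eight times out of ten; of the 233 ranked pairs the ranking survives in 206; a difference changes by 0.6 kcal/mol in the median, a reaction energy on its own shifts by 5.9 kcal/mol: at least twice as much; the counts compare one setting with the other and give no verdict on either level.

This pair's own difference changes by 0.3 kcal/mol between the two settings, within the rule's 1.2 kcal/mol; at B3LYP-D3(BJ)/def2-SVP as at B3LYP-D3(BJ)/def2-TZVP, the lower reaction energy belongs to the methyl member.

How often such an estimate holds was counted on some computed cases of the class; for further cases it may hold less often.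

With the geometries unchanged, a better level, ωB97M-V/def2-TZVP, gives reaction energies of -15.6 kcal/mol for the methyl member and -13.0 kcal/mol for the formyl member.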